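`COC(=O)C[NH2+:7][BH3-:6].C[N:5]=[CH2:2]>>COC(=O)C[NH:7][BH2:6].C[NH:5][CH3:2]`

`Fc1ccc([NH2+:7][BH3-:6])cc1.C[N:5]=[CH2:2]>>Fc1ccc([NH:7][BH2:6])cc1.C[NH:5][CH3:2]`

One class holds both reactions shown: taken from left to right as drawn, either one is a transfer of two hydrogens from an amine borane to an imine.

A single group separates the two reactions: the substituent on N7, which is a (methoxycarbonyl)methyl group in the (methoxycarbonyl)methyl member and a 4-fluorophenyl group in the 4-fluorophenyl member. On the left-hand side of each reaction stand two molecules. One is the amine borane, in which N7 carries a formal positive charge and H7, and B6 carries a formal negative charge and H6. The other is the imine, with a double bond between C2 and N5 and a methyl group on N5. On the right-hand side stand two uncharged molecules: an aminoborane with N7 bonded to B6, and dimethylamine. In both members H7-N7 and B6-H6 break, H7-N5 and H6-C2 form, and C2-N5 drops to a single bond. The formal charges on N7 and B6 are gone on the right-hand side. The changed group stands directly on N7, one of the atoms whose bonds change, on both sides of each reaction. In the (methoxycarbonyl)methyl member a methylene carbon links N7 to the ester group. In the 4-fluorophenyl member a ring carbon is bonded to N7, and the fluorine is on the ring carbon opposite it.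

The four reaction energies are electronic energies, computed at B3LYP-D3(BJ)/def2-SVP; both reaction energies are defined alike: the difference between the separate, relaxed molecules of the two sides, with the left-hand side subtracted; lower means further towards the negative; at 1.0 kcal/mol or less apart, two reaction energies are too close to call; the four numbers rest on the structures optimised in the gas phase. For the reaction energy in the gas phase the calculation returns -29.0 kcal/mol for the (methoxycarbonyl)methyl member and -35.1 kcal/mol for the 4-fluorophenyl member; the two differ by 6.1 kcal/mol, with the 4-fluorophenyl member the lower. The reaction energies in a conductor-like polarizable continuum model of toluene are -24.0 kcal/mol (the (methoxycarbonyl)methyl member) and -29.8 kcal/mol (the 4-fluorophenyl member), so that the 4-fluorophenyl member lies 5.8 kcal/mol lower. Subtracting the (methoxycarbonyl)methyl member's reaction energy from the 4-fluorophenyl member's gives the energy of a formal exchange: the 4-fluorophenyl member's reaction forwards, the (methoxycarbonyl)methyl member's backwards. On going from the gas phase to the conductor-like model of toluene the reaction energy of the (methoxycarbonyl)methyl member shifts by +5.0 kcal/mol, the one of the 4-fluorophenyl member by +5.3 kcal/mol; the difference between the two changes by 0.3 kcal/mol, from -6.1 kcal/mol to -5.8 kcal/mol. From 125 reactions of this class 151 pairs were formed and counted: a reaction energy shifts by 6.0 kcal/mol in the median, a difference by 0.3 kcal/mol (sizes only); eight in ten differences change by 0.6 kcal/mol at most; a lower member can be named in the gas phase in 95 pairs: in the conductor-like model of toluene the same member is lower in 93, the other in none, and the call is too close in 2; this pair is part of that count. Given a further pair from this class, carry the difference in the gas phase over unchanged; eight times out of ten the difference in the conductor-like model of toluene lies within 0.6 kcal/mol of that; the ranking is kept in 93 of 95 ranked pairs; one reaction energy alone shifts by 6.0 kcal/mol in the median, at least double the 0.3 kcal/mol of a difference; whether the continuum model is right in itself, these counts do not say. This pair: a change of 0.3 kcal/mol in the difference, within the 0.6 kcal/mol that covers eight pairs in ten; the ranking is the same both times: the 4-fluorophenyl member lies lower in the gas phase and in the conductor-like model of toluene.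

How often such an estimate holds was counted on some computed cases of the class; for further cases it may hold less often.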